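Let us start from the bonds in `CC(=O)/[CH:8]=[N+:1](/C)[O-:3].C[C:7](C)=[CH:2]C(F)F>>CC(=O)[C@@H:8]1[N:1](C)[O:3][C@H:2](C(F)F)[C:7]1(C)C`. C8-C7 and O3-C2 have to be made, and neither exists on the left. C8-N1 drops to a single bond, and C7-C2 drops to a single bond. No bond is drawn as broken outright.

As drawn, from left to right, this step is a 1,3-dipolar cycloaddition of a nitrone to an alkene.

Now we read the two partners. C8 carries a carbonyl group and N1 a methyl group, with the positive formal charge on N1 and the negative one on O3. On the other side, C7 carries two methyl groups and C2 a difluoromethyl group. Joining C8 to C7 and O3 to C2 closes a ring of five atoms: C8, N1, O3, C2 and C7. The saddle point on our board is the exo one, with the acetyl carbonyl group s-trans to the C8-N1 double bond.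

We ask three things of it. How high is it? Counted from where? And how far does that number move when we keep the structures and change the method?

We need a convention before we quote anything: here the level is ωB97M-V/def2-TZVP//B3LYP-D3(BJ)/def2-SVP in the gas phase, energies are told in electronic energy and a barrier is measured from the separated molecules, save where something else is named. With that settled, the calculation assigns this saddle point a 16.2 kcal/mol barrier at ωB97M-V/def2-TZVP//B3LYP-D3(BJ)/def2-SVP in the gas phase, in electronic energy, above the separated molecules.

Now the zero. The same saddle point carries a 24.6 kcal/mol barrier at ωB97M-V/def2-TZVP//B3LYP-D3(BJ)/def2-SVP in the gas phase, in electronic energy, above the complex of the two partners.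

Let us also take the distance between the two zeros with the method that optimised the structures. Counted from the complex of the two partners the barrier in electronic energy at B3LYP-D3(BJ)/def2-SVP in the gas phase is 11.3 kcal/mol higher than counted from the separated molecules. One caution: in a basis of this size each partner borrows the other's basis functions once the two are close, which lowers the complex and the transition state by a few kcal/mol against the separated molecules (basis-set superposition).

Next we hold the structures still and change the method. With the saddle point and the minima on both sides kept as optimised at B3LYP-D3(BJ)/def2-SVP, the barrier in electronic energy above the separated molecules in the gas phase comes to 11.2 kcal/mol at B3LYP-D3(BJ)/def2-SVP, 11.7 kcal/mol at B3LYP-D3(BJ)/6-31G(d), 17.3 kcal/mol at M06-2X/def2-TZVP, 10.4 kcal/mol at PBE0-D3(BJ)/def2-SVP and 16.2 kcal/mol at ωB97M-V/def2-TZVP.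

Let us set these against the method that made the geometries, one at a time. In electronic energy in the gas phase, the change from B3LYP-D3(BJ)/def2-SVP to M06-2X/def2-TZVP//B3LYP-D3(BJ)/def2-SVP raises the barrier, counted from the separated molecules, by 6.1 kcal/mol. We put the other two comparisons on the board in turn. In electronic energy in the gas phase, the change from B3LYP-D3(BJ)/def2-SVP to B3LYP-D3(BJ)/6-31G(d)//B3LYP-D3(BJ)/def2-SVP moves the barrier, counted from the separated molecules, by 0.5 kcal/mol: the two values count as about the same. Then, in electronic energy in the gas phase, the change from B3LYP-D3(BJ)/def2-SVP to PBE0-D3(BJ)/def2-SVP//B3LYP-D3(BJ)/def2-SVP moves the barrier, counted from the separated molecules, by 0.8 kcal/mol: the two values count as about the same.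

Last comes the surrounding medium, with two models for each of two solvents. Going from the gas phase to a conductor-like polarizable continuum model of acetonitrile at B3LYP-D3(BJ)/def2-SVP, in electronic energy, raises the barrier, counted from the separated molecules, by 2.2 kcal/mol, and going from the gas phase to the SMD (solvation model based on density) continuum model of acetonitrile at B3LYP-D3(BJ)/def2-SVP, in electronic energy, raises the barrier, counted from the separated molecules, by 2.4 kcal/mol. For the second solvent, going from the gas phase to a conductor-like polarizable continuum model of toluene at B3LYP-D3(BJ)/def2-SVP, in electronic energy, raises the barrier, counted from the separated molecules, by 1.2 kcal/mol, and going from the gas phase to the SMD (solvation model based on density) continuum model of toluene at B3LYP-D3(BJ)/def2-SVP, in electronic energy, raises the barrier, counted from the separated molecules, by 2.6 kcal/mol.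

Where does the step lead? We arrive at the closed ring of `CC(=O)[C@@H]1N(C)O[C@H](C(F)F)C1(C)C`. The first figure is a -15.1 kcal/mol reaction energy at B3LYP-D3(BJ)/def2-SVP in the gas phase, in electronic energy, between the minima at the two ends of the path. The second figure is a -23.8 kcal/mol reaction energy at ωB97M-V/def2-TZVP//B3LYP-D3(BJ)/def2-SVP in the gas phase, in electronic energy, between the minima at the two ends of the path.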